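The forecaster saw the drawn structures of `O=[C:4](/[CH:8]=[CH:6]\O)[CH:7](O)O>>O=[C:4]=[CH:8][C@H:6](O)[CH:7](O)O`, the list of bonds that change, the level and the medium; it saw no number of the calculation. The structures themselves say this. In the reactant `O=[C:4](/[CH:8]=[CH:6]\O)[CH:7](O)O`, C7 carries two hydroxyl groups and is bonded to the carbonyl carbon C4. C4 is bonded to C8, and C8 is doubly bonded to C6, which carries a hydroxyl group. In the product `O=[C:4]=[CH:8][C@H:6](O)[CH:7](O)O`, C7 sits on C6. Between the two pictures C7-C4 breaks and C7-C6 forms. C6-C8 drops to a single bond, and C4-C8 rises to a double bond. The atoms C7, C4, C8 and C6 make up a ring of four atoms at the transition state. Bonds to hydrogen and to oxygen are the same in both drawings.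

The forecaster reasoned that a shift of a saturated carbon from one end of a three-carbon unit to the other should be costly by its nature. It pictured the migrating carbon as poorly bound between the two ends in a four-centre arrangement, and it thought that no lone pair nearby could open a cheaper cyclic alternative. The two hydroxyl groups on the migrating carbon were thought to steady some positive charge there, and the oxygen on the receiving carbon was expected to help the new bond. The forecaster judged this help too small to alter the outcome. From these reasons it guessed its barrier. The forecaster argued further that the cumulated product should be less stable than the conjugated reactant. An energy-consuming step of this kind was expected to have a late transition state. The breaking bond should then be well stretched, and the forming bond was expected to be the shorter of the two.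

At the saddle point the calculation gives lengths of 2.41 Å for C7-C6 and 2.08 Å for C7-C4 at the transition state. For what follows, by bond order is meant the Wiberg bond order in the IAO basis, by charge the IAO charge, at B3LYP-D3(BJ)/def2-SVP on the data set's geometries. On the share of change in each bond: C7-C6 has made 25% of its change in bond order at the transition state, and C7-C4 has made 54% of its change in bond order. The calculation gives a bond order of 1.46 for C4-C8 and a bond order of 1.18 for C6-C8. On average the two forming and breaking bonds stand at 40% of their change in bond order.

The energies come next, with one convention: unless something else is named, an energy here is an electronic energy at B3LYP-D3/TZVP in the gas phase, and a barrier is counted from the reactant as the data set optimised it on its own. The energies are the RGD1 data set's own, at B3LYP-D3/TZVP; the set assigned the saddle point to this reaction with a trained classifier and reports no path followed from it at a DFT level; bond orders and charges are ours, at B3LYP-D3(BJ)/def2-SVP on the data set's geometries. For the forward direction the calculation gives a barrier in electronic energy at B3LYP-D3/TZVP in the gas phase (above the reactant as the data set optimised it on its own) that comes to 81.3 kcal/mol. The two sides are separated by a 5.6 kcal/mol reaction energy in electronic energy at B3LYP-D3/TZVP in the gas phase (between the molecules of the two sides, each as the data set optimised it on its own). The way back has a 75.7 kcal/mol reverse barrier in electronic energy at B3LYP-D3/TZVP in the gas phase (above the product as the data set optimised it on its own).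

The verdicts are taken item by item. On the barrier: the blind forecast of 58.0 kcal/mol for the barrier in electronic energy at B3LYP-D3/TZVP in the gas phase (above the reactant as the data set optimised it on its own) was 23.3 kcal/mol too low. On the forming bond: the blind forecast of 2.10 Å for C7-C6 at the transition state was 0.31 Å too short. On the breaking bond: the forecast of 2.20 Å for C7-C4 was 0.12 Å too long, which counts as a hit. On the position of the saddle point: the blind forecast that the transition state would be late does not hold: the transition state is early.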